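Which bonds have to be made and which broken, by their atom labels, in `CC(C)(C)[C:7]1=[CH:10][C@@H:2]2[O:11][C:1](=O)[C@@:5]1(C(F)(F)F)[CH:4]=[CH:9]2>>O=[C:1]=[O:11].CC(C)(C)[c:7]1[c:5](C(F)(F)F)[cH:4][cH:9][cH:2][cH:10]1`?

The step drawn here, read from left to right, is a retro-Diels-Alder loss of carbon dioxide from the bicyclic adduct of a 2-pyrone and an alkyne.

The drawing answers with two bonds to break, C5-C1 and C2-O11, and none to make.

What do those two bonds hold in place? The reactant has two bridgehead carbons, C2 and C5, joined by three bridges of two atoms each: C10 and C7, C9 and C4, O11 and C1. The bridges through C7-C10 and C4-C9 each carry a carbon-carbon double bond. The third bridge is a cyclic ester: O11 stands on C2, while C1 stands on C5 and bears the carbonyl oxygen.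

What sits at the reacting atoms? C5 is a quaternary carbon that bears the trifluoromethyl group, and its neighbour C7 bears the tert-butyl group. C2, C4, C9 and C10 each bear one hydrogen.

What is new in the products? The ester bridge departs as carbon dioxide, and O11-C1 rises to a double bond. The carbons C2, C10, C7, C5, C4 and C9 now make up a benzene ring. C5-C4, C5-C7, C9-C2 and C2-C10 gain double-bond character, and the double bonds C4-C9 and C7-C10 of the reactant are now bonds of that ring.

Both barriers are electronic energies in the gas phase, counted from the reactant at its lowest located minimum, on geometries from B3LYP-D3(BJ)/def2-SVP. 19.5 kcal/mol at M06-2X/def2-TZVP, 19.2 kcal/mol at ωB97M-V/def2-TZVP: this step's barrier moves by -0.3 kcal/mol between the two. Its class, 357 steps computed alike, has a median of -0.4 kcal/mol for that change, with eight of ten from -0.7 kcal/mol to -0.1 kcal/mol: this step lies inside that span. What carries over to a next step computed alike is the barrier at M06-2X/def2-TZVP plus the class's median, with an allowance of 0.3 kcal/mol, as an estimate of the barrier at ωB97M-V/def2-TZVP: in the class itself that held for eight of ten or more of the steps. Two distances for this step: 0.3 kcal/mol between its barriers at M06-2X/def2-TZVP and at ωB97M-V/def2-TZVP as they stand, 0.1 kcal/mol once the median is added (19.1 kcal/mol): the latter is within the allowance. This step is one of the 357 steps counted.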